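Reading the drawing as a synthetic chemist, I see an amino group on one alkene carbon, a methyl group on the other, and a ketone attached to the amino-bearing end, with a primary amide bonded directly to that ketone carbon: `C/[CH:9]=[C:3](\N)[C:1](=O)[C:8](N)=O>>C[C@H:9]1[C:1](=O)[C@:3]1(N)[C:8](N)=O`. The steps of its class are taken from two public data sets and computed anew: those in which the same pattern of bonds between the same elements forms, breaks and changes in order.

The starting material is an open chain with no ring and no formal charge. C9 carries the methyl group and one hydrogen, and it is double-bonded to C3. C3 carries the amino group and is joined to C1, the ketone carbon. On its other side C1 is joined to C8, the amide carbon, which carries its own oxygen and its own amino group. The two carbonyl carbons are therefore direct neighbours, and the alkene is attached to one of them.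

The reaction is an isomerisation: one molecule goes in, one comes out, and the atoms are the same on both sides. Four bonds change in this single step, all of them between carbons. C1-C9 forms. C8-C3 forms. C1-C8 breaks. C3-C9 drops to a single bond. No bond to oxygen or nitrogen stands among the changes. At the saddle point the reacting atoms C1, C3, C8 and C9 form a ring of four atoms.

The product is a cyclopropanone, with a new three-membered ring of C1, C3 and C9. C1 is the ring ketone carbon, C3 now bears both the amino group and the amide group, and C9 bears the methyl group and its hydrogen.

The geometries come from B3LYP-D3(BJ)/def2-SVP; the barriers, electronic energies in the gas phase, count from the minimum at the reactant end of the path. From M06-2X/def2-TZVP to ωB97M-V/def2-TZVP this step's barrier goes from 71.8 kcal/mol to 73.2 kcal/mol: by +1.4 kcal/mol. Over 256 steps of the class, computed alike, that change has a median of +0.8 kcal/mol; its middle eight tenths run from -0.4 kcal/mol to +2.1 kcal/mol: this step lies inside that span. A next step of this class computed alike: its barrier at M06-2X/def2-TZVP plus the class's median, give or take 1.3 kcal/mol, is what to expect at ωB97M-V/def2-TZVP: it held in eight of ten or more of these steps. On this step itself 71.8 kcal/mol with the median added gives 72.6 kcal/mol, 0.6 kcal/mol from the 73.2 kcal/mol at ωB97M-V/def2-TZVP: within that allowance; without the median added the miss is 1.4 kcal/mol; this step is itself among the 256 steps counted.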